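From the labelled reaction `CC(=O)c1ccc(/[CH:4]=[CH:8]\[CH2:2][SiH3:5])cc1>>CC(=O)c1ccc([C@H:4]([CH:8]=[CH2:2])[SiH3:5])cc1`, the bond to be made is Si5-C4 and the bond to be broken is Si5-C2. As drawn, from left to right, this step is a 1,3-silyl shift of an allylsilane.

The reactant is a benzene ring with two substituents para to each other. One is an acetyl group, a carbonyl carbon bearing a methyl group, and none of its bonds is among those that change. The other is a chain of three carbons, attached to the ring through C4. In the reactant, C4 carries one hydrogen and is double-bonded to C8, which also carries one hydrogen. This double bond is drawn cis: the benzene ring on C4 and the carbon C2 on C8 stand on the same side of it. C2 is a methylene carbon, bonded to C8 and to the silicon atom Si5. Si5 bears three hydrogens, and C2 is its one carbon neighbour.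

Si5-C4 forms and Si5-C2 breaks, and the silicon atom keeps its three hydrogens throughout. C2-C8 rises to a double bond. C8-C4 drops to a single bond. The carbon skeleton stays as it was, with C4 joined to C8 and C8 joined to C2. No ring forms or opens, and neither side carries a formal charge.

The product has a new terminal double bond, with C2 now a methylene end. C4 now bears the benzene ring, one hydrogen, Si5 and C8, and it is a stereocentre, drawn with one configuration.

On geometries from B3LYP-D3(BJ)/def2-SVP throughout: electronic energies in the gas phase, with barriers from the reactant at its lowest located minimum. This step's barrier is 47.5 kcal/mol at B3LYP-D3(BJ)/def2-SVP and 47.8 kcal/mol at ωB97M-V/def2-TZVP: it moves by +0.3 kcal/mol. Eight of ten of the 138 steps of its class computed alike show a move between -2.7 kcal/mol and 0.0 kcal/mol, with a median of -1.5 kcal/mol: this step lies over the upper end of that span. Add the class's median to a barrier at B3LYP-D3(BJ)/def2-SVP: in eight of ten or more of these steps the sum lay within 1.5 kcal/mol of the barrier at ωB97M-V/def2-TZVP; on a next step of the class allow for as much. For this step the sum did not come within the allowance: 46.0 kcal/mol, 1.8 kcal/mol from its barrier at ωB97M-V/def2-TZVP; without the median added the miss is 0.3 kcal/mol; this step is one of the 138 steps counted.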